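`C[n:2]1[n:3][n:5][c:7](CC2CCCC2)[n:1]1`

A methyl group sits on N2 of the reactant and a cyclopentylmethyl group sits on C7, and these two groups are its only substituents. The reactant, `Cn1nnc(CC2CCCC2)n1`, is built on a five-membered ring of four nitrogen atoms and one carbon atom. With labels it is `C[n:2]1[n:3][n:5][c:7](CC2CCCC2)[n:1]1`. Going round the ring from the nitrogen that bears the methyl group, the atoms run N2, N3, N5, C7, N1, and N1 is bonded back to N2. N2 has three neighbours: the methyl carbon, N3 and N1. C7 also has three: N5, N1 and the methylene carbon of the side chain. N3, N5 and N1 carry no substituent. The methylene carbon links C7 to a cyclopentane ring. The whole change is written `C[n:2]1[n:3][n:5][c:7](CC2CCCC2)[n:1]1>>C[N-:2][N+:1]#[C:7]CC1CCCC1.[N:3]#[N:5]`. Two ring bonds break in this step: C7-N5 breaks and N2-N3 breaks. The ring opens at these two places and comes apart into two fragments. The fragment made of N3 and N5 leaves as dinitrogen, `[N:3]#[N:5]`, in which N3-N5 is a triple bond. The other fragment holds N2, N1 and C7 and is the open chain `C[N-][N+]#CCC1CCCC1`, labelled `C[N-:2][N+:1]#[C:7]CC1CCCC1`. Its atoms stand in the sequence N2, N1, C7; the bond between N2 and N1 remains from the ring, and C7-N1 is drawn as a triple bond. N2 carries a formal negative charge and N1 a formal positive charge, whereas the reactant is drawn with no formal charges. No hydrogen atom moves. The cyclopentane ring passes into the product unchanged. The methyl group stays on N2, at one end of this chain, and the cyclopentylmethyl group stays on C7, at the other end. As drawn, this reaction is a loss of dinitrogen from a 2,5-disubstituted tetrazole to a nitrile imine; a card of that class is counted over 39 such reactions that we have computed ourselves, each with a path that joins its two ends; all of them have an acceptor group, an alkyl group or a substituted alkyl group as their varied group. A barrier counts from the minimum at the reactant end of the path; all energies are electronic, at ωB97M-V/def2-TZVP//B3LYP-D3(BJ)/def2-SVP in the gas phase. From 45.7 kcal/mol to 52.9 kcal/mol run the middle eight tenths of the card's barriers; the median of all is 51.5 kcal/mol. As an estimate for a member left out, the median of the others has a mean absolute error of 2.3 kcal/mol; for 79% of the members it lies within two kcal/mol. The card's estimate for this reaction, made without it, comes to 51.5 kcal/mol. Computed for this reaction itself, the barrier is 50.3 kcal/mol. That lies inside the span of the card's middle eight tenths. The estimate missed by 1.2 kcal/mol, too high; that is smaller than the card's mean error of 2.3 kcal/mol. At the saddle point, for C7-N5 eight of ten of the card's reactions have 1.78 Å to 1.83 Å, the card estimates 1.81 Å, and the calculation gives 1.81 Å; for N2-N3 eight of ten of the card's reactions have 2.13 Å to 2.26 Å, the card estimates 2.16 Å, and the calculation gives 2.14 Å. Judged by how far the bond changes have come, the transition state is late.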